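Bonds to track in `COC(=O)[C:6]1=[C:7]([Si](C)(C)C)[CH2:3][N:1]=[N:9][CH2:4]1>>COC(=O)[C:6]([C:7]([Si](C)(C)C)=[CH2:3])=[CH2:4].[N:1]#[N:9]`: C3-N1 and C4-N9 break, and every other change is one of order between atoms that are already joined. The step drawn here, read from left to right, is a retro-Diels-Alder loss of dinitrogen from a 3,6-dihydropyridazine to a diene.

Start with the reactant, `COC(=O)[C:6]1=[C:7]([Si](C)(C)C)[CH2:3][N:1]=[N:9][CH2:4]1`. It is a six-membered ring, and walking round it gives C6, C7, C3, N1, N9, C4 and back to C6. Two ring bonds are drawn double: C7-C6 and N9-N1. The other four are single. Note to self, keep the labels straight: C3 goes with N1 and C7, and C4 goes with N9 and C6. Both C3 and C4 are methylene carbons, each bonded to one ring nitrogen and one alkene carbon. The two nitrogens carry neither hydrogen nor substituent; each is bonded to its methylene carbon and to the other nitrogen.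

Now the groups at the reacting atoms. C3 and C4 bear hydrogens and nothing else. The substituents sit one atom along, on the alkene carbons. C6 bears the methyl ester, attached through its carbonyl carbon. C7 bears the trimethylsilyl group, attached through silicon. The breaking bonds are therefore both methylene-to-nitrogen bonds, but their surroundings differ as drawn: C3-N1 has the silyl-bearing C7 beside its carbon, and C4-N9 has the ester-bearing C6 beside its carbon.

Now the products. Cutting C3-N1 and C4-N9 opens the ring in two places and gives two molecules. N1 and N9 leave bonded to each other alone, as `[N:1]#[N:9]`, and N9-N1 rises to a triple bond. The four carbons stay behind as a chain running C3, C7, C6, C4. In that chain C3-C7 rises to a double bond and C6-C4 rises to a double bond, while C7-C6 drops to a single bond. Both ends of the chain are methylene carbons, and the two inner carbons carry the substituents. The ester group and the trimethylsilyl group pass through unchanged as drawn, on C6 and C7 in the diene `C=C(C(=C)[Si](C)(C)C)C(=O)OC` as in the ring.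

At B3LYP-D3(BJ)/def2-SVP in the gas phase: electronic energies, counted from the minimum at the reactant end of the path; a bond's progress is the share made of its change in Wiberg bond order between the path's two ends. The barrier comes to 10.6 kcal/mol, the reaction energy to -28.9 kcal/mol. The saddle point in numbers: C3-N1 1.92 Å (bond order 0.52) and C4-N9 1.77 Å (bond order 0.61). 41%: so far, on the mean, the two breaking bonds have come at the saddle point; over 337 steps of the class, computed alike, the median is 39%, and the middle eight tenths run from 35% to 41%: this step lies at the upper edge of that span, within a point of its end. Up to a reaction energy of -31.5 kcal/mol, their median, these steps make up the more downhill half, with saddle points at a median of 38%; the other half at 39%: within a point of each other: in this class the two halves do not part; this step is of the less downhill half. Three classes, computed alike and ordered by their median reaction energies, each with that median and, behind it, the median of how far the bonds have come at its saddle points: 231 steps of the kind a diimide reduction of an alkene: -71.4 kcal/mol, 21%; this step's own class, 337 steps: -31.5 kcal/mol, 39%; 354 steps of the kind a four-electron ring opening of a 1-azetine: -6.3 kcal/mol, 47%. Within 4 points of the median of this step's class: there lie eight of ten or more of its steps, and so much a next step of the class has to allow for. This step's reaction energy is better taken from ωB97M-V/def2-TZVP, which on the same geometries gives -34.1 kcal/mol. At ωB97M-V/def2-TZVP the median reaction energy for this step's class would be about -36 kcal/mol in place of -31.5 kcal/mol.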